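`c1ccc([C@@H:5]([CH:6]=[CH2:1])[S:8][C:2]#[N:9])nc1`

A: Start with what is drawn. C5 carries a pyridine ring, bonded through the ring carbon next to the nitrogen. C5 also carries the vinyl group made of C6 and the terminal methylene C1, and the sulfur S8. S8 in turn bears the cyano group, with C2 on sulfur and N9 at its free tip.

B: Write the step out in full.

A: The reaction as drawn is `c1ccc([C@@H:5]([CH:6]=[CH2:1])[S:8][C:2]#[N:9])nc1>>c1ccc(/[CH:5]=[CH:6]/[CH2:1][N:9]=[C:2]=[S:8])nc1`.

A: As drawn, from left to right, this step is a [3,3]-sigmatropic rearrangement of an allylic cyanate or thiocyanate to an isocyanate or isothiocyanate.

B: Which bonds change in the drawing?

A: N9-C1 forms and S8-C5 breaks. C6-C1 drops to a single bond, while C5-C6 rises to a double bond. C2-S8 also rises to a double bond, while C2-N9 drops from a triple to a double bond.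

B: What would one expect from these structures alone?

A: The forecaster reasoned that the electrons would circulate in one loop and that the path should run in a single stage through one transition state. It expected the pyridine ring to spread out the positive or radical-like character developing at C5 as S8 leaves. The forecaster reasoned that this would make the cleavage of S8-C5 cheap. It concluded that the breaking bond should run ahead of the forming bond N9-C1. The forecaster judged that the transition state should sit near the middle of the path, with the aryl stabilization partly balanced by the cost of the cyclic geometry. It also guessed a figure for the barrier.

B: Let us test that. How many stages does the path have?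

A: The blind forecast that the path would run in one stage holds: the path runs in one stage.

B: What conventions apply to the numbers from here on?

A: Throughout, energies are given in electronic energy at B3LYP-D3(BJ)/def2-SVP in the gas phase and a barrier is counted from the minimum at the reactant end of the path, unless something else is named. Likewise, by bond order is meant the Wiberg bond order in the IAO basis.

B: Where does the transition state lie?

A: The transition state lies at 49% of the stretch of the path in which the bonds change. For N9-C1 and S8-C5, once 49% of the stretch of the path in which the bonds change lies behind, the electronic energy at B3LYP-D3(BJ)/def2-SVP in the gas phase has come to 12.4 kcal/mol above the minimum at the reactant end of the path; N9-C1 measures 2.25 Å (bond order 0.24), S8-C5 measures 2.66 Å (0.28). The blind forecast that the transition state would be central holds: early or late is judged here by the bond orders: on average the two forming and breaking bonds have come 46% of their way at the transition state (early under 40%, late over 60%), which makes it central; the place on the way, in per cent of the stretch, is a second measure.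

B: Do the two bonds change together or one after the other?

A: The blind forecast that S8-C5 would change before N9-C1 along the path holds: along the path N9-C1 lags behind S8-C5. Bond by bond, S8-C5 reaches half of its change at 34% of the stretch of the path in which the bonds change, and N9-C1 reaches half of its change at 65% of that stretch.

B: How high is the climb?

A: The calculation gives a barrier of 23.3 kcal/mol above the minimum at the reactant end of the path, in electronic energy at ωB97M-V/def2-TZVP//B3LYP-D3(BJ)/def2-SVP in the gas phase. Beside it stands a barrier of 12.4 kcal/mol above the minimum at the reactant end of the path, in electronic energy at B3LYP-D3(BJ)/def2-SVP in the gas phase. The blind forecast of 22.0 kcal/mol for the barrier in electronic energy above the minimum at the reactant end of the path at B3LYP-D3(BJ)/def2-SVP in the gas phase was 9.6 kcal/mol too high.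

B: Now N9-C1 and S8-C5 at the close of the stretch?

A: Once 100% of the stretch of the path in which the bonds change lies behind, the electronic energy at B3LYP-D3(BJ)/def2-SVP in the gas phase has come to 6.6 kcal/mol below the minimum at the reactant end of the path; N9-C1 measures 1.50 Å (bond order 0.91), S8-C5 measures 3.13 Å (0.02). The point at 100% of that stretch is not the path's end: its energy stands 9.8 kcal/mol above the minimum at the product end of the path. The step carries a -16.4 kcal/mol reaction energy between the minima at the two ends of the path, in electronic energy at B3LYP-D3(BJ)/def2-SVP in the gas phase. With the geometries unchanged, a better level, ωB97M-V/def2-TZVP, gives this step a reaction energy of -7.0 kcal/mol.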